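Let us begin with the bonds that have to be made and broken, and you can read them off this reaction: `C[C:7]#[N+:2][CH-:10]/[C:6](C)=[C:8](/Cl)[CH3:5]>>C/[CH:7]=[N:2]/[CH:10]=[C:6](/C)[C:8](Cl)=[CH2:5]`. H5-C7 has to form and H5-C5 has to break. The step drawn here, read from left to right, is a [1,6] shift of hydrogen from a methyl group, cis to the dipole on the far carbon of the vinyl group, to the nitrile carbon of a C-vinyl nitrile ylide, giving a 2-azatriene.

Now read the left side with me. C7 is the nitrile carbon: it carries a methyl group and a triple bond to the positively charged N2. N2 is joined to C10, a carbon with one hydrogen and the formal negative charge. C10 is bonded to C6, which carries a second methyl group and a double bond to C8. C8 bears the chlorine and the methyl carbon C5, and H5 is one of the three hydrogens on C5. Count from C5 through C8, C6, C10 and N2 to C7 and you have six atoms.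

Turn to the right side. The former H5 now sits on C7, which also keeps its methyl group and has a double bond to N2. The formal charges are gone. Along the carbon chain, C5-C8 rises to a double bond, C8-C6 drops to a single bond, and C6-C10 rises to a double bond. C5 has become a methylene end, and C8 still bears the chlorine.

Before you walk the path, you need two conventions. For the numbers, unless something else is named, an energy here is an electronic energy at B3LYP-D3(BJ)/def2-SVP in the gas phase and a barrier is counted from the minimum at the reactant end of the path. For the bonds, bond orders are Wiberg bond orders in the IAO basis.

Keep your eye on H5 and its two carbons. How are H5-C7 and H5-C5 placed at a point on the climb? The point at 25% of the stretch of the path in which the bonds change has an electronic energy at B3LYP-D3(BJ)/def2-SVP in the gas phase of 5.8 kcal/mol above the minimum at the reactant end of the path, with 1.90 Å for H5-C7 (bond order 0.09), 1.13 Å for H5-C5 (0.85).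

Where does the transition state lie? The transition state lies at 59% of the stretch of the path in which the bonds change.

How high is it? The calculation gives a barrier of 10.0 kcal/mol at B3LYP-D3(BJ)/def2-SVP in the gas phase, in electronic energy, above the minimum at the reactant end of the path, and beside it stands a barrier of 13.4 kcal/mol at ωB97M-V/def2-TZVP//B3LYP-D3(BJ)/def2-SVP in the gas phase, in electronic energy, above the minimum at the reactant end of the path.

And how would you place this transition state by its bonds? Early or late is judged here by the bond orders: on average the two forming and breaking bonds have come 42% of their way at the transition state (early under 40%, late over 60%), which makes it central; the place on the way, in per cent of the stretch, is a second measure.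

Past the transition state, where do H5-C7 and H5-C5 stand? The point at 74% of the stretch of the path in which the bonds change has an electronic energy at B3LYP-D3(BJ)/def2-SVP in the gas phase of 2.6 kcal/mol above the minimum at the reactant end of the path, with 1.15 Å for H5-C7 (bond order 0.75), 1.65 Å for H5-C5 (0.17).

At 74% of that stretch the path is not yet at its end: the energy there lies 20.2 kcal/mol above the minimum at the product end of the path. The whole step has a reaction energy of -17.6 kcal/mol at B3LYP-D3(BJ)/def2-SVP in the gas phase, in electronic energy, between the minima at the two ends of the path.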